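In `CO[CH:7]=[C:9]=O.CC(C)[C:3](C)=[C:6]=O>>CO[C@H:7]1[C:9](=O)[C@@:3](C)(C(C)C)[C:6]1=O`, which bonds between C7, C9, C3 and C6 have to be made, and which broken?

The step drawn here, read from left to right, is a [2+2] cycloaddition of two ketenes to a cyclobutane-1,3-dione.

Let us take the bonds one at a time. C7-C6 forms, and C9-C3 forms. As drawn, neither ketene loses a bond outright: C7-C9 drops to a single bond, and C3-C6 drops to a single bond.

Now look at who brings what. One partner, `CO[CH:7]=[C:9]=O`, is methoxyketene: C7 carries a methoxy group, joined through its oxygen, and one hydrogen, while C9 is its carbonyl carbon. The other partner, `C[C:3](=[C:6]=O)C(C)C`, has a methyl group and an isopropyl group on C3, and C6 is its carbonyl carbon. Each new bond therefore joins the carbonyl carbon of one ketene to the substituted carbon of the other.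

The product, `CO[C@H:7]1[C:9](=O)[C@@:3](C)(C(C)C)[C:6]1=O`, has a four-membered ring running C7, C9, C3, C6 and back to C7. It is drawn with a defined configuration at C7 and at C3.

No structure was relaxed in a solvent model: each such model acts on the gas-phase geometries as they are; the zero of every barrier is the separated molecules; one level serves throughout, B3LYP-D3(BJ)/def2-SVP, and the energies are electronic.

This step has a barrier of 12.2 kcal/mol in the gas phase and one of 9.2 kcal/mol in a conductor-like polarizable continuum model of acetonitrile, and the shift is -3.0 kcal/mol.

Taking the 45 counted steps of the class together, the shift of the barrier has -4.7 kcal/mol as its median and -6.5 kcal/mol to -3.3 kcal/mol as the span of eight in ten; this step is one of the counted; it lies above that span.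

If a further step of this class is in question, the barrier in the gas phase less 4.7 kcal/mol serves as the estimate of the one in the conductor-like model of acetonitrile, plus or minus 1.8 kcal/mol, the farthest that the span runs from its median; what the margin covers is the shift's spread among the counted steps, not a model's error.

On the present step 12.2 kcal/mol less 4.7 kcal/mol comes out at 7.5 kcal/mol; computed in the conductor-like model of acetonitrile, the barrier is 9.2 kcal/mol; the gap, 1.7 kcal/mol, lies inside the margin; the barrier in the gas phase, left as it is, lies 3.0 kcal/mol from the value computed in the conductor-like model of acetonitrile; the margin goes by the span's longer side, so a step past the end that lies nearer the median may still be inside it.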